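In `C1C=C(C)[C@H](/C=C/[C@:2](c2cc(OC)c(cc2)OC)([O:4][C:9](=[O:7])C)[CH3:3])C(C)(C)C1>>CC1(C)CCC=C([C@@H]1/C=C/[C:2](=[CH2:3])c1cc(c(OC)cc1)OC)C.[OH:7][C:9](C)=[O:4]`, three bonds are made or broken: O7-H3 forms, while C2-O4 and C3-H3 break. Read left to right, the step is a loss of acetic acid from an acetate. C2 carries the dimethoxyphenyl ring, an alkenyl chain, the methyl carbon C3 and the acetate oxygen O4. O4 is joined to C9, and C9 bears the carbonyl oxygen O7 and a methyl group. H3 is one of the hydrogens on C3. The oxygen that takes up H3 is O7, and the oxygen that parts from C2 is O4. In the products, C2-C3 becomes double, O4-C9 becomes a double bond and C9-O7 falls to a single bond. The dimethoxyphenyl ring and the alkenyl chain stay on C2 in the product.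

Several questions are open. How long is C2-O4 at the saddle? How far is H3 from C3 and from O7 in that structure? What bond orders do these bonds have there, and what of C2-C3 and the two bonds at C9?

In the reactant, the computation gives C2-O4 of length 1.47 Å at the reactant end, beside a C3-H3 length of 1.09 Å in the path's first minimum. The acid formed has O7-H3 of length 0.98 Å at the product end of the path. The computed saddle point shows O7-H3 measuring 1.59 Å and C2-O4 at 2.44 Å and C3-H3 at 1.18 Å at the saddle point.

Lengths alone leave the question of bond orders open. For these, the Wiberg bond orders were computed with GFN2-xTB. Of the two bonds that break, the calculation places C2-O4 with a bond order of 0.10 in the transition state beside C3-H3 with a bond order of 0.67. The new bond to H3 appears as O7-H3 with a bond order of 0.17. The two oxygens' bonds to C9 appear as C9-O7 with a bond order of 1.45 and O4-C9 with a bond order of 1.50. The link between the two carbons of the new alkene unit is C2-C3 with a bond order of 1.23.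

How high is this saddle point, and where does the step finish? Energies and structures rest on OrbMol v2, a neural network potential. The potential was trained to match ωB97M-V with def2-TZVPD. Every electronic energy carries a correction from a small network trained on similar steps at the potential's target DFT level. For the energies, the zero is the minimum on the reactant side, in gas-phase electronic energy. The computation finds a 38.2 kcal/mol barrier for the step as drawn. The balance of the step is a reaction energy of 3.2 kcal/mol, from the first minimum to the last, the products staying together as one complex. A single initial conformer underlies the barrier. The electronic energies include no zero-point energy, while a hydrogen moves in this step.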